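Exam question: what is the barrier of the step drawn below, and which numbers can carry that name? The step is drawn as `Cc1ccc2nc(Oc3ccc(C#N)cc3)c([CH:7]=[O:6])cc2c1.O=C([C@@H]1CCC[N:9]1[C:2]1=[CH:10]COCC1)[OH:8]>>Cc1ccc2nc(Oc3ccc(C#N)cc3)c([C@@H:7]([OH:6])[C@@H:10]3COCC/[C:2]3=[N+:9]3/CCC[C@H]3C(=O)[O-:8])cc2c1`. In the substrate, the aldehyde carbon C7 carries O6 and stands on a ring carbon next to the ring carbon that bears the cyanophenoxy group. In the pyranone proline enamine, C2 carries N9 and is double-bonded to C10; the acid group, holding O8 and H8, stands on the ring carbon next to N9. This molecule holds a five-membered ring and a six-membered ring, the latter with one ring oxygen. Between the two sides, C7-C10 forms, O6-H8 forms and H8-O8 breaks. C2-C10 drops to a single bond, N9-C2 rises to a double bond and C7-O6 drops to a single bond. In the product, N9 carries the formal positive charge and O8 the formal negative charge. As drawn, the step is an addition of a proline enamine to an aldehyde. The source is the neural network potential OrbMol v2.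

How high is the saddle point? Does that number stay the same when the kind of energy or the zero of the count changes? The answer uses read electronic energy, gas phase, counted from the separated molecules, save where noted. In this setting the step has a 0.8 kcal/mol barrier in electronic energy above the separated molecules. Only one starting conformer was followed. For this class the saddle point is lowered by three tenths of a kcal/mol to match DFT.

The next kind of energy here is free energy. In the treatment of low modes after Grimme, the entropy of each vibration lies between that of a harmonic oscillator and that of a free rotor, the softer the vibration the closer to the rotor, while zero-point energy and enthalpy stay harmonic. With this treatment, free energy (Grimme, 1 atm) in place of electronic energy raises the barrier, counted from the separated molecules, by 16.9 kcal/mol. The step then has a 17.7 kcal/mol barrier in free energy (Grimme, 1 atm) above the separated molecules. The standard state is the remaining term. With the other standard state, free energy (Grimme, 1 M) in place of electronic energy raises the barrier, counted from the separated molecules, by 15.1 kcal/mol. The step then has a 15.9 kcal/mol barrier in free energy (Grimme, 1 M) above the separated molecules.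

From where is the barrier counted: from the separated molecules, or from the minimum that the two partners form with each other? For these two partners, counted from the complex of the two partners the barrier in electronic energy is 10.0 kcal/mol higher than counted from the separated molecules. The same saddle point carries a 10.8 kcal/mol barrier in electronic energy above the complex of the two partners. In free energy, the step has a 12.2 kcal/mol barrier in free energy (Grimme, 1 atm) above the complex of the two partners.

The step has a reaction energy of -2.0 kcal/mol in electronic energy between the minima at the two ends of the path. The potential's model is ωB97M-V/def2-TZVPD.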